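At the transition state of the step drawn next, where does the hydrogen stand between the two silicon atoms? The reaction as drawn is `C[Si:4]Cl.C[SiH:9](C)c1ccc(F)cc1>>C[Si@H:4](Cl)[Si:9](C)(C)c1ccc(F)cc1`. The step drawn here, read from left to right, is an insertion of a silylene into the Si-H bond of a hydrosilane. The silylene in this step bears a chlorine atom on its silicon. Partner A is `C[Si:4]Cl`, which bears Si4, and partner B is `C[SiH:9](C)c1ccc(F)cc1`, which bears H9 and Si9.

Read from the structures, Si4 carries two substituents, a methyl group and a chlorine atom. Si9 carries four: two methyl groups, a phenyl ring with fluorine para to Si9, and H9. The product has Si4 bonded to its methyl group, its chlorine atom, the former H9 and Si9, and Si9 has exchanged H9 for Si4. Two bonds form, Si4-Si9 and Si4-H9, and one breaks, Si9-H9. Every other bond of the drawn partners stays as it is.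

The drawing leaves the rest open. How long are these three bonds at the transition state? How far has each come in its change? Which partner gives electrons to the other, and what does it cost to bend each one into its transition-state shape? How high is the climb, and where does the step end?

The geometry comes first. The calculation locates a saddle point with a single imaginary frequency of 298i cm-1, and the optimised structure there has Si4-Si9 at 2.42 Å and Si4-H9 at 1.66 Å and Si9-H9 at 1.77 Å at the transition state. Along the path the bonds change in one stage. As for the position of H9, Si9-H9 at the transition state, 1.77 Å, is longer than Si4-H9, 1.66 Å. The ends of the path give the scale for these two distances: the path opens with Si9-H9 at 1.55 Å at the reactant end of the path and closes with Si4-H9 at 1.49 Å at the product end of the path.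

A second measure of progress comes from bond orders, and by bond order is meant the Wiberg bond order in the IAO basis, by charge the IAO charge, at B3LYP-D3(BJ)/def2-SVP. On that scale, Si4-H9 has covered 53% of the way to its product bond order at the transition state, and Si9-H9 has covered 51% of the way to its product bond order. Si4-H9 and Si9-H9 are about equally far along at the transition state. For the silicon-silicon bond, Si4-Si9 has covered 60% of the way to its product bond order at the transition state. Over all three, the three forming and breaking bonds have made 55% of their change in bond order on average, and this is a central transition state.

Which of the three bonds carries the motion across the saddle point? Si9-H9 makes up 79% of the stretching of the three forming and breaking bonds in the imaginary mode.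

Electron flow is the next matter. Partner B has given up 0.16 e of charge at the transition state, and partner A has taken up 0.16 e of charge at the transition state.

Energies now enter the discussion, and the level is ωB97M-V/def2-TZVP//B3LYP-D3(BJ)/def2-SVP in the gas phase, the energies are given in free energy (harmonic, 1 atm) and a barrier is counted from the complex of the two partners, unless something else is named. What does the bending of each partner cost? The electronic distortion energy of partner B at B3LYP-D3(BJ)/def2-SVP in the gas phase, 23.7 kcal/mol, is larger than that of partner A, 1.8 kcal/mol. Set against these costs stands an electronic interaction energy of -26.2 kcal/mol between the two distorted partners at the transition state at B3LYP-D3(BJ)/def2-SVP in the gas phase.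

How high is the climb, then? The computed step has a barrier that comes to 8.7 kcal/mol in free energy (harmonic, 1 atm) above the complex of the two partners at ωB97M-V/def2-TZVP//B3LYP-D3(BJ)/def2-SVP in the gas phase.

Where does the step end? It closes at `C[Si@H](Cl)[Si](C)(C)c1ccc(F)cc1`, with a reaction energy of -34.4 kcal/mol in free energy (harmonic, 1 atm) between the minima at the two ends of the path at ωB97M-V/def2-TZVP//B3LYP-D3(BJ)/def2-SVP in the gas phase.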